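Take the drawing first: `NC(=O)CN1CC[C@@H]2[C@@H]1CCCC[C:2]2=[O:4].[FeH2:9]<-1<-2(<-[C-]#[O+])<-[P:8](C(C)C)(CC[NH:6]2CC[P:5]1(C(C)C)C(C)C)C(C)C>>[FeH+:9]<-1<-2(<-[C-]#[O+])<-[P:5](C(C)C)(C(C)C)CC[NH:6]1CC[P:8]2(C(C)C)C(C)C.NC(=O)CN1CC[C@@H]2[C@@H]1CCCC[C@@H:2]2[O-:4]`. Your question was how steep this step is, and the walk begins at the amide end of the organic partner. A primary amide sits on a methylene group, and that methylene joins the nitrogen of a five-membered ring. This ring is fused to a seven-membered ring, and beside one fusion carbon lies C2, the ketone carbon, double-bonded to O4. From O4 we cross to the iron partner. Arrows in the drawing mark ligands that give both electrons of the bond. In the starting complex Fe9 carries carbon monoxide and an amine pincer with two diisopropylphosphino arms. Fe9 also carries two hydrogens, H9a and H9b, while N6 carries H6 and links through ethylene bridges to P5 and P8. At the start the two molecules make up one complex. What happens here is the shift of a hydride from a pincer complex of iron to a carbonyl group, as far as the ion pair. As drawn, C2-H9a forms, and Fe9-H9a breaks. Both geometries and energies were computed with OrbMol v2 (a neural network potential). The complex was taken as a singlet throughout.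

The forecaster had the drawing, the kind of step, the method and a note on the starting form, and no number. The forecaster pictured a low-spin iron, kept rich in electrons by the pincer and the hydrides despite the pull of carbon monoxide, and judged that H9a, if it sat opposite H9b, would leave readily. It took the transfer to run outside the coordination sphere, without the ketone first attaching to iron. It saw H6 on N6 polarizing the carbonyl through a hydrogen bond that tightened as charge gathered on O4, and it allowed the primary amide a second such contact with the forming alkoxide, a help that counted heavily in the gas phase. Against this it set the seven-membered ring, whose branched carbon beside C2 hindered approach and whose ketone carbon paid some strain on pyramidalizing. Separating charge without surroundings normally cost dearly, it reasoned, but these ions stayed in contact, and the cation kept a hydride opposite its open site. From this it looked for a modest barrier and a mildly uphill step, with a somewhat late saddle point where C2-H9a was still well stretched and Fe9-H9a was drawn out past an ordinary value.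

OrbMol v2 imitates ωB97M-V/def2-TZVPD, and a small network trained at this level on like steps corrected its electronic energies. Zero-point energy is not part of the electronic energies, and a hydrogen moves in this step. The scale is gas-phase electronic energy, from the first minimum. The answer to your question is a barrier of 13.5 kcal/mol. Only one starting conformer and arrangement of the partners was followed. The step ends 9.0 kcal/mol above its start. On the barrier the forecaster said 11.0 kcal/mol, which is 2.5 kcal/mol too low. For the end minus the start the guess was 5.0 kcal/mol, 4.0 kcal/mol too low.

Now stop on the saddle point itself. At the transition state C2-H9a comes to 1.62 Å. For C2-H9a at the saddle point the forecast came to 1.58 Å, 0.04 Å too short. Fe9-H9a measures 1.69 Å in the transition state. On Fe9-H9a in the transition state the forecaster offered 1.68 Å, which is 0.01 Å too short. O4···H6 is 2.00 Å at the saddle, and N6-H6 measures 1.03 Å in the transition state. At the saddle point O4-C2 measures 1.25 Å. Fe9-N6 stands at 2.07 Å in the transition structure, and Fe9-P8 is 2.25 Å at the transition state. Fe9-P5 is 2.19 Å in the transition state, and at the transition state Fe9-H9b measures 1.53 Å.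

Last, follow the atoms past the saddle point to the finish. At the end H6 is still on N6 and holds O4, and the two ions lie together as a pair. At the end H9a still bridges to Fe9, a contact that is not drawn. No bond lengths are given for the start and the end, as too few were checked.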